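`CC(=O)OC[C:9]1=[C:4](C(F)(F)F)[CH2:5][N:6]=[N:7][CH2:8]1`

One position varies in this series: the ring carbon C9, which bears an acetoxymethyl, an isopropyl, a propyl or a methoxycarbonyl group. The four reactants, in that order, are `CC(=O)OC[C:9]1=[C:4](C(F)(F)F)[CH2:5][N:6]=[N:7][CH2:8]1`, `CC(C)[C:9]1=[C:4](C(F)(F)F)[CH2:5][N:6]=[N:7][CH2:8]1`, `CCC[C:9]1=[C:4](C(F)(F)F)[CH2:5][N:6]=[N:7][CH2:8]1` and `COC(=O)[C:9]1=[C:4](C(F)(F)F)[CH2:5][N:6]=[N:7][CH2:8]1`. Each contains a six-membered ring of four carbons and two nitrogens. Around that ring, C9 is doubly bonded to C4, which bears a trifluoromethyl group. C4 is joined to the methylene carbon C5, and C5 is bound to N6. N6 is doubly bonded to N7, N7 is bound to the methylene carbon C8, and C8 is bound to C9, which completes the ring.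

The reaction of the acetoxymethyl member, with these labels on the reacting atoms, is `CC(=O)OC[C:9]1=[C:4](C(F)(F)F)[CH2:5][N:6]=[N:7][CH2:8]1>>CC(=O)OC[C:9]([C:4](C(F)(F)F)=[CH2:5])=[CH2:8].[N:6]#[N:7]`. The other three members carry the same labels and undergo the same change. C5-N6 and C8-N7 break, and no bond between previously unconnected atoms forms. C5-C4 rises to a double bond and C9-C8 rises to a double bond, while C4-C9 drops to a single bond. N7-N6 rises to a triple bond. The two nitrogens leave as `N#N`, and the four carbons C5, C4, C9 and C8 stay linked as a chain in the diene `C=C(COC(C)=O)C(=C)C(F)(F)F`.

The varied group stands close to this change. C9 lies one bond from C8 and two bonds from C5, whereas C4, with its trifluoromethyl group, lies one bond from C5 and two bonds from C8. The two breaking bonds therefore have different surroundings in every member as drawn.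

The atom attached to C9 sorts the groups into three kinds. In the acetoxymethyl and propyl members it is a methylene carbon, in the isopropyl member a carbon bearing two methyl groups, and in the methoxycarbonyl member a carbonyl carbon. A second grouping goes by composition: the acetoxymethyl and methoxycarbonyl groups each contain an ester function, and the isopropyl and propyl groups contain carbon and hydrogen alone. In the methoxycarbonyl member the ester function is attached directly to C9, and a single bond separates its carbonyl double bond from the double bond of the ring. In the acetoxymethyl member a methylene carbon stands between the ring and the ester oxygen.

How high is the barrier for each group, and which other quantity changes from member to member along with it? As for the energies, what follows is electronic energy at ωB97M-V/def2-TZVP on geometries from B3LYP-D3(BJ)/def2-SVP in the gas phase wherever nothing else is named, with each barrier counted from the reactant at its lowest located minimum. Take the acetoxymethyl group: the calculation gives a 12.5 kcal/mol barrier in electronic energy above the reactant at its lowest located minimum at ωB97M-V/def2-TZVP//B3LYP-D3(BJ)/def2-SVP in the gas phase for the acetoxymethyl member. For the two groups of carbon and hydrogen alone, the barrier in electronic energy above the reactant at its lowest located minimum at ωB97M-V/def2-TZVP//B3LYP-D3(BJ)/def2-SVP in the gas phase for the isopropyl member, 13.6 kcal/mol, and that for the propyl member, 13.5 kcal/mol, are about the same. With a carbonyl carbon on C9, the lowest barrier in electronic energy above the reactant at its lowest located minimum at ωB97M-V/def2-TZVP//B3LYP-D3(BJ)/def2-SVP in the gas phase in the series is 11.2 kcal/mol, for the methoxycarbonyl member. The four values span a range of 2.4 kcal/mol between the lowest and the highest value of the barrier in electronic energy above the reactant at its lowest located minimum at ωB97M-V/def2-TZVP//B3LYP-D3(BJ)/def2-SVP in the gas phase in the series.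

The next questions concern the structure at the saddle point, one quantity at a time. For the terms used from here on, by bond order is meant the Wiberg bond order in the IAO basis, by charge the IAO charge, at B3LYP-D3(BJ)/def2-SVP. How long are the two breaking bonds at the transition state? In rising order of the length of C5-N6 at the transition state: the propyl member, 1.79 Å, and the acetoxymethyl member, 1.80 Å, and the isopropyl member, 1.81 Å, about the same; the methoxycarbonyl member, 1.91 Å. For the other breaking bond, in rising order of the length of C8-N7 at the transition state: the methoxycarbonyl member, 1.76 Å; the acetoxymethyl member, 1.86 Å, and the isopropyl member, 1.88 Å, and the propyl member, 1.89 Å, about the same. Two members allow a direct statement on the pair: C8-N7 and C5-N6 are about equally far along at the transition state of the acetoxymethyl member, and C8-N7 and C5-N6 are about equally far along at the transition state of the isopropyl member.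

How far have these bonds come on average? The two breaking bonds have made 39% of their change in bond order on average at the transition state of the acetoxymethyl member, and the two breaking bonds have made 40% of their change in bond order on average at the transition state of the isopropyl member. For the remaining pair of members, the two breaking bonds have made 40% of their change in bond order on average at the transition state of the propyl member, and the two breaking bonds have made 39% of their change in bond order on average at the transition state of the methoxycarbonyl member. Where on the path does each saddle point stand? The transition state of the acetoxymethyl member is early, and the transition state of the isopropyl member is central. Of the other two, the transition state of the propyl member is early, and the transition state of the methoxycarbonyl member is early.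

How evenly do the bonds change? The optimised structures show a synchronicity of 0.95 at the transition state of the acetoxymethyl member and a synchronicity of 0.96 at the transition state of the isopropyl member. The other two members come to a synchronicity of 0.93 at the transition state of the propyl member and a synchronicity of 0.88 at the transition state of the methoxycarbonyl member.

Charge comes next, at the two carbons that part from nitrogen. In rising order of the charge on C8 at the transition state: the propyl member, -0.23 e, and the acetoxymethyl member, -0.22 e, and the isopropyl member, -0.22 e, about the same; the methoxycarbonyl member, -0.19 e. The other carbon carries -0.21 e on C5 at the transition state of the acetoxymethyl member and -0.21 e on C5 at the transition state of the isopropyl member. The remaining two members have -0.20 e on C5 at the transition state of the propyl member and -0.23 e on C5 at the transition state of the methoxycarbonyl member.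

The final quantity belongs to the whole step, from the ring to the diene and the departing nitrogen. In rising order of the reaction energy in electronic energy between the separate, relaxed molecules of the two sides at ωB97M-V/def2-TZVP//B3LYP-D3(BJ)/def2-SVP in the gas phase: the methoxycarbonyl member, -36.7 kcal/mol, and the acetoxymethyl member, -36.6 kcal/mol, about the same; the isopropyl member, -34.4 kcal/mol, and the propyl member, -34.3 kcal/mol, about the same. Does the reaction energy go along with the barrier here? Among the four members, in every pair that differs in both, the lower barrier in electronic energy above the reactant at its lowest located minimum at ωB97M-V/def2-TZVP//B3LYP-D3(BJ)/def2-SVP in the gas phase goes with the lower reaction energy between the separate, relaxed molecules of the two sides; in one further pair the barrier differs though the reaction energy does not.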